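`CC(=O)[C:2](C)=[N+:6]=[N-:1].FC(F)[C:3]#[CH:7]`

C2 of the diazo compound `CC(=O)[C:2](C)=[N+:6]=[N-:1]` carries a methyl group and an acetyl group, and it is double-bonded to N6, the middle nitrogen, which bears the formal positive charge; N1, the outer nitrogen, bears the formal negative charge. The partner `FC(F)[C:3]#[CH:7]` is an alkyne with a triple bond between C3 and C7: C7 is the end carbon and carries a hydrogen, and C3 carries a difluoromethyl group. The reaction joins the two molecules at both ends of the three-atom chain C2, N6, N1 in the same step: C2-C7 forms between the diazo carbon and the end carbon of the alkyne, and N1-C3 forms between the outer nitrogen and the alkyne carbon that bears the difluoromethyl group. C2-N6 drops to a single bond, and C7-C3 goes from a triple to a double bond. No bond breaks as drawn. The product `CC(=O)[C@:2]1(C)[N:6]=[N:1][C:3](C(F)F)=[CH:7]1` has a new five-membered ring of C2, N6, N1, C3 and C7, the formal charges are gone, and C2 now bears four single bonds. A card (a summary in numbers, counted over reactions of one class) of this reaction's class rests on 31 reactions that we have computed ourselves; each is, as drawn, a 1,3-dipolar cycloaddition of a diazo compound to an alkyne; they all pair a diazo compound with a terminal alkyne; for each the path counted is the one that bonds the substituted carbon of the alkyne to the nitrogen end of the dipole. A barrier counts from the separated molecules; all energies are electronic, at ωB97M-V/def2-TZVP//B3LYP-D3(BJ)/def2-SVP in the gas phase. Eight of ten barriers of the card lie between 10.4 kcal/mol and 18.7 kcal/mol; the median is 15.5 kcal/mol. The card checks itself: one member is left out and estimated by the median of the rest, and so each in turn; the mean miss is 2.5 kcal/mol, and for 55% of the members the estimate comes within two kcal/mol. This reaction's own estimate, made without it, is 15.6 kcal/mol. Calculated, this reaction's barrier is 13.1 kcal/mol. Among the card's barriers this one lies inside the span that holds eight of ten. Estimate and calculation lie 2.5 kcal/mol apart, the estimate too high; on the mean the card errs by 2.5 kcal/mol, so this miss is about as large. At the saddle point, for C2-C7 eight of ten of the card's reactions have 2.17 Å to 2.25 Å, the card estimates 2.23 Å, and the calculation gives 2.19 Å; for N1-C3 eight of ten of the card's reactions have 2.26 Å to 2.41 Å, the card estimates 2.36 Å, and the calculation gives 2.28 Å.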